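The structures come before anything else: `c1(-c2cnc(cc2)F)cc([C@H](C)NC(/[CH:5]=[CH:2]/c2ccccc2F)=O)ccc1.o1[cH:9][cH:1][cH:3][cH:8]1>>c1cc(cc(c1)[C@H](C)NC([C@@H:5]1[C@@H:2](c2c(F)cccc2)[C@H:8]2O[C@@H:9]1[CH:1]=[CH:3]2)=O)-c1cnc(F)cc1`. The forecaster thought that the furan would be a poor diene because it would have to give up the stabilization of its ring. In kind, the step is a Diels-Alder reaction.

What can be read off the drawing? In the substrate, C2 and C5 are the alkene carbons; C2 bears the fluorine-carrying ring and C5 bears the amide carbonyl. In the furan, C8 and C9 are the two carbons bonded to oxygen. In the product, C2-C8 and C5-C9 are new bonds, the oxygen bridges C8 and C9, C5-C2, C8-C3 and C1-C9 drop to single bonds, and C3-C1 becomes double. The forecaster was shown the drawings, the bonds that change, the method and what was asked, and no number.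

What has to be known next is the height of the barrier. The forecaster judged the amide a weak acceptor because nitrogen would donate into the carbonyl. The forecaster reasoned that the aryl group on C2 would add a further cost because its conjugation with the alkene would be lost. The forecaster expected dispersion contacts between the two molecules to stabilize the transition state. The forecaster concluded that the barrier should stand above that of a simple acrylamide with furan.

And what of the two forming bonds? The forecaster expected a moderately asynchronous transition state. The forecaster reasoned that C2 would be the electrophilic end because the amide would polarize the alkene. Attack of C8 on C2 should push charge toward C5, where the amide could stabilize it. The forecaster thought that the aryl group would oppose this and limit the difference. The forecaster concluded that C2-C8 would be the shorter bond and C5-C9 the longer.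

How large is the barrier, then? A neural network potential named OrbMol v2 yielded both geometries and energies. The potential imitates ωB97M-V with def2-TZVPD. Geometries and energies both carry a correction from a small network trained on similar steps at the potential's target DFT level. Counting starts at the isolated molecules, with gas-phase electronic energy. The calculation arrives at an activation barrier of 19.5 kcal/mol. The blind guess of 23.0 kcal/mol for the barrier lay 3.5 kcal/mol too high. The barrier is that of a single initial conformer.

How do the two sides compare in energy? The step has an energy of reaction of -10.6 kcal/mol between the isolated, relaxed molecules of both sides.

And the changing bonds? The charges and the Wiberg bond orders stem from GFN2-xTB. The new bonds appear as C2-C8 with a bond order of 0.39 at the saddle point and C5-C9 with a bond order of 0.36. The alkene of the substrate shows C5-C2 with a bond order of 1.39. The furan ring contributes C8-C3 with a bond order of 1.30, C3-C1 with a bond order of 1.56 and C1-C9 with a bond order of 1.30.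

What remains to be asked is how long the two new bonds are. The optimised product gives the yardstick, with C2-C8 at 1.57 Å at the path's end and a C5-C9 distance of 1.57 Å in the path's last minimum. The computed saddle point has a C2-C8 separation of 2.07 Å at the saddle. The forecast of 2.08 Å for C2-C8 proved 0.01 Å too long. The other bond shows C5-C9 of length 2.13 Å at the saddle. The forecast of 2.30 Å for C5-C9 proved 0.17 Å too long. The carbonyl group on the alkene lies under the diene (endo), and the other approach is not told here.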